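Read off the structures as drawn, the scheme `[CH2:4]=[CH:6][CH:9]=[CH2:3].O=C1N(C2CC2)C(=O)[CH:8]=[CH:2]1>>O=C1N(C2CC2)C(=O)[C@@H:8]2[CH2:3][CH:9]=[CH:6][CH2:4][C@H:2]12` places two carbonyl groups next to the reacting atoms of one partner and plain hydrogens on the reacting atoms of the other. The step drawn here, read from left to right, is a Diels-Alder reaction. The diene `[CH2:4]=[CH:6][CH:9]=[CH2:3]` is an open chain of four carbons. C4 and C3 are its methylene ends, each bearing two hydrogens, and C6 and C9 are its inner carbons, each bearing one hydrogen. Its double bonds are drawn between C4 and C6 and between C9 and C3, with a single bond joining C6 to C9. No substituent stands on any of these four atoms. The second molecule, `O=C1[CH:2]=[CH:8]C(=O)N1C1CC1`, is a five-membered ring of one nitrogen, two carbonyl carbons and the alkene carbons C8 and C2. A double bond joins C8 to C2, and each of these two atoms bears one hydrogen and is bonded to one of the carbonyl carbons. Both carbonyl carbons are bonded to the ring nitrogen, which carries a cyclopropyl group. In the step, C4-C2 forms, and C3-C8 forms. C2-C8 drops to a single bond, C4-C6 drops to a single bond, C9-C3 drops to a single bond, and C6-C9 rises to a double bond. At the saddle point the reacting atoms form a ring of six atoms, and the transition state is endo. The product `O=C1[C@H:2]2[CH2:4][CH:6]=[CH:9][CH2:3][C@H:8]2C(=O)N1C1CC1` contains a new six-membered carbon ring, fused to the five-membered ring through the atoms C2 and C8. C3 and C4 are now ring methylene groups, and C2 and C8 each bear one hydrogen and are drawn as stereocentres. Geometries from B3LYP-D3(BJ)/def2-SVP; on them electronic energies in the gas phase, barriers from the separated molecules. From B3LYP/def2-SVP to B3LYP-D3(BJ)/def2-SVP this step's barrier goes from 16.7 kcal/mol to 4.9 kcal/mol: by -11.8 kcal/mol. Of its class 3,831 steps are computed alike: for them that move has a median of -10.5 kcal/mol, and eight of ten lie between -12.3 kcal/mol and -9.0 kcal/mol: this step lies inside that span. A next step of this class computed alike: its barrier at B3LYP/def2-SVP plus the class's median, give or take 1.8 kcal/mol, is what to expect at B3LYP-D3(BJ)/def2-SVP: it held in eight of ten or more of these steps. For this step the sum is 6.2 kcal/mol and the barrier at B3LYP-D3(BJ)/def2-SVP 4.9 kcal/mol: 1.3 kcal/mol apart, within the allowance.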